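I start with what is drawn. `C=CC[N:2]=[N+:7]=[N-:1]` has an allyl chain on N2. N7 stands in the middle of the azide. N1 is the terminal nitrogen and carries no substituent. `C[C:5](C)=[CH:6][N+](=O)[O-]` has a double bond between C5 and C6. C5 carries two methyl groups. C6 carries the nitro group and one hydrogen.

Two ends of the azide have to meet two alkene carbons. I see two ways to do that, and I write both down. One is `C=CC[N:2]=[N+:7]=[N-:1].C[C:5](C)=[CH:6][N+](=O)[O-]>>C=CC[N:2]1[N:7]=[N:1][C@H:6]([N+](=O)[O-])[C:5]1(C)C`. There N2-C5 forms and N1-C6 forms. The nitro-bearing carbon ends up on the terminal nitrogen, and I call this the nitro-bearing carbon at terminal nitrogen path. The other is `C=CC[N:2]=[N+:7]=[N-:1].C[C:5](C)=[CH:6][N+](=O)[O-]>>C=CC[N:2]1[N:7]=[N:1][C:5](C)(C)[C@@H:6]1[N+](=O)[O-]`. There N2-C6 forms and N1-C5 forms. The nitro-bearing carbon ends up on the nitrogen with the allyl chain, and I call this the nitro-bearing carbon at substituted nitrogen path. Each way makes two bonds and closes a five-membered ring of N2, N7, N1, C5 and C6. That is the fork. I commit to it.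

Now the forecast made from the structures alone. The forecaster reasoned that the filled orbital of the azide should meet the empty orbital of the alkene. It mistook N1 for the nucleophilic end, which in an azide is the substituted nitrogen, here N2. It thought that conjugation with the nitro group should make C5 the electrophilic carbon. The forecaster expected that N1 would pair with C5 and that N2 would close onto C6. On that mistaken premise about N1, the opposite pairing was thought to give a mismatched and higher transition state. The forecaster argued that the two methyl groups on C5 should pair best with N1 and stay clear of the allyl chain on N2. The forecaster expected that the nitro-bearing carbon at substituted nitrogen path would have the lower barrier. The forecaster also guessed a figure for the gap between the two barriers, in favour of that path.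

The setting, unless another is named: electronic energy, ωB97M-V/def2-TZVP//B3LYP-D3(BJ)/def2-SVP, the gas phase, with a barrier measured from the separated molecules. On the ordering, the blind forecast that the nitro-bearing carbon at substituted nitrogen path would have the lower barrier does not hold: the barrier in electronic energy above the separated molecules at ωB97M-V/def2-TZVP//B3LYP-D3(BJ)/def2-SVP in the gas phase on the nitro-bearing carbon at substituted nitrogen path, 21.6 kcal/mol, is higher than that on the nitro-bearing carbon at terminal nitrogen path, 17.6 kcal/mol. The blind forecast of 3.0 kcal/mol for the gap by which the nitro-bearing carbon at substituted nitrogen path would lie below the other, both barriers taken in electronic energy above the separated molecules at ωB97M-V/def2-TZVP//B3LYP-D3(BJ)/def2-SVP in the gas phase, came out 7.0 kcal/mol too large.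

I walk each path to its saddle point now. At each one I look at the two new bonds. N2-C5 at the transition state of the nitro-bearing carbon at terminal nitrogen path, 2.07 Å, is shorter than N1-C6, 2.18 Å. N1-C5 at the transition state of the nitro-bearing carbon at substituted nitrogen path, 2.05 Å, is shorter than N2-C6, 2.10 Å.

How far have these bonds come? The bond orders are of Wiberg's kind, in the IAO basis, at B3LYP-D3(BJ)/def2-SVP. On the one path, N2-C5 stands at 39% of its change in bond order at the transition state of the nitro-bearing carbon at terminal nitrogen path, and N1-C6 stands at 32% of its change in bond order. On the other, N2-C6 stands at 33% of its change in bond order at the transition state of the nitro-bearing carbon at substituted nitrogen path, and N1-C5 stands at 42% of its change in bond order.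

Where do the two saddle points stand along their paths? The transition state is early in both paths.

I set the two paths side by side, both counted from the same separated molecules. The barrier in electronic energy above the separated molecules at ωB97M-V/def2-TZVP//B3LYP-D3(BJ)/def2-SVP in the gas phase of the nitro-bearing carbon at substituted nitrogen path lies 4.0 kcal/mol above that of the nitro-bearing carbon at terminal nitrogen path. On that comparison, the nitro-bearing carbon at terminal nitrogen path is favoured over the nitro-bearing carbon at substituted nitrogen path, of the paths computed.

Now the two products, `C=CCN1N=N[C@H]([N+](=O)[O-])C1(C)C` and `C=CCN1N=NC(C)(C)[C@@H]1[N+](=O)[O-]`. Each has the same ring atoms and the same groups, placed differently. The reaction energy in electronic energy between the separate, relaxed molecules of the two sides at ωB97M-V/def2-TZVP//B3LYP-D3(BJ)/def2-SVP in the gas phase on the nitro-bearing carbon at terminal nitrogen path, -30.0 kcal/mol, is higher than that on the nitro-bearing carbon at substituted nitrogen path, -34.9 kcal/mol.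

One check remains. I take the two barriers once more, from the method that built the geometries. The barrier in electronic energy above the separated molecules at B3LYP-D3(BJ)/def2-SVP in the gas phase on the nitro-bearing carbon at substituted nitrogen path, 14.2 kcal/mol, is higher than that on the nitro-bearing carbon at terminal nitrogen path, 10.9 kcal/mol.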